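Note for later. The forecaster could see the two reactant structures, the bonds that change, the level and the medium, and it could see no number of the calculation. The step as drawn: `C[Se:1]c1ccc(C#N)cc1.C[C:6](=[O:2])[O:4][OH:9]>>C[Se@:1](c1ccc(C#N)cc1)=[O:9].C[C:6]([OH:2])=[O:4]`. The step drawn here, read from left to right, is an oxidation of a selenide to the selenoxide by a peracid. Partner A is `C[Se:1]c1ccc(C#N)cc1`, which bears Se1, and partner B is `C[C:6](=[O:2])[O:4][OH:9]`, which bears O2, O4, H9, C6 and O9.

Reading the drawing: Se1 carries a methyl group and an aryl ring, and the ring has a cyano group opposite selenium. In partner B, O9 holds H9 and is joined to O4, and O4 is joined to C6, which has the double bond to O2. Se1-O9 and H9-O2 form, while O9-H9 and O9-O4 break. On the drawing C6-O2 drops to a single bond and O4-C6 rises to a double bond.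

The forecaster pictured the selenium lone pair attacking O9 and pushing electron density into the oxygen-oxygen antibonding orbital. It reasoned that selenium should be a soft and polarizable nucleophile. The forecaster expected the electron-releasing methyl group to help the attack. The cyano group should work the other way and reduce the nucleophilicity of the lone pair somewhat. From these opposing effects the forecaster inferred a figure for the barrier above the separated molecules. The forecaster reasoned that a strong selenium-oxygen double bond would replace a weak oxygen-oxygen single bond. It concluded that the step would release much energy and that the transition state would be early. At such a point the hydrogen should still sit on its original oxygen, with O9-H9 only slightly lengthened. Se1-O9 should still be long and only partly formed. The forecaster guessed a value for each of these two lengths.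

Now the calculation. The path runs in one stage, through a saddle point with a single imaginary frequency of 280i cm-1. Unless something else is named, an energy here is an electronic energy at ωB97M-V/def2-TZVP on geometries from B3LYP-D3(BJ)/def2-SVP in the gas phase, and a barrier is counted from the separated molecules. Taking the climb apart, the 2.2 kcal/mol of electronic energy to distort partner A, the 23.0 kcal/mol of electronic energy to distort partner B and the electronic interaction energy of -21.0 kcal/mol between them add up to the barrier of 4.2 kcal/mol in electronic energy above the separated molecules at B3LYP-D3(BJ)/def2-SVP in the gas phase. The calculation then arrives at a 15.6 kcal/mol barrier in electronic energy above the separated molecules at ωB97M-V/def2-TZVP//B3LYP-D3(BJ)/def2-SVP in the gas phase. The blind forecast of 10.5 kcal/mol for the barrier in electronic energy above the separated molecules at ωB97M-V/def2-TZVP//B3LYP-D3(BJ)/def2-SVP in the gas phase came out 5.1 kcal/mol too low.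

On to the geometry. For the new bond to selenium, the computed structures have Se1-O9 measuring 1.67 Å at the product end of the path and Se1-O9 measuring 2.27 Å at the transition state. The forecast of 2.15 Å for Se1-O9 came out 0.12 Å too short, which counts as a hit. Turning to the hydrogen, the path has O9-H9 measuring 0.99 Å at the reactant end of the path and O9-H9 measuring 1.00 Å at the transition state. The forecast of 1.03 Å for O9-H9 came out 0.03 Å too long, which counts as a hit. The peroxide link gives O9-O4 measuring 1.43 Å at the reactant end of the path and O9-O4 measuring 1.80 Å at the transition state, and the optimised saddle geometry also has H9-O2 measuring 1.68 Å.

Next, the electrons. The bond orders are of Wiberg's kind, in the IAO basis and the charges are IAO charges, at B3LYP-D3(BJ)/def2-SVP. Selenium itself carries a charge of 0.23 e on Se1 at the reactant end of the path and a charge of 0.49 e on Se1 at the transition state. Between the partners the ledger reads like this: partner A has given up 0.41 e of charge at the transition state, and partner B has taken up 0.41 e of charge at the transition state. For the two bonds at O9 to heavy atoms, Se1-O9 has covered 37% of the way to its product bond order at the transition state, and O9-O4 has covered 45% of the way to its product bond order. On the proton side, H9-O2 has covered 9% of the way to its product bond order, and O9-H9 has covered 7% of the way to its product bond order. On average the four forming and breaking bonds stand at 25% of their change in bond order. The blind forecast that the transition state would be early holds: the transition state is early.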